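`C[N:2](C)[CH:5](N)/[CH:8]=[N:1]\O`

I start with the ring of four atoms in which the bonds change at the saddle point: N2, C5, N1 and C8. Let me place them in the reactant, `C[N:2](C)[CH:5](N)/[CH:8]=[N:1]\O`. N2 is the nitrogen of the dimethylamino group. It is bonded to C5. C5 also bears an amino group and is bonded to C8. C8 is doubly bonded to N1, and N1 carries the hydroxyl group.

Now the product, `C[N:2](C)[CH:8]1[N:1](O)[CH:5]1N`. Here N2 is bonded to C8. C5 is bonded to N1. C5, C8 and N1 make a three-membered ring in the drawn product, with the hydroxyl group still on the ring nitrogen and the amino group still on C5.

I write down what must change. C5-N2 breaks. N2-C8 forms. C5-N1 forms. C8-N1 drops to a single bond. The dimethylamino group moves from one carbon to its neighbour, and the oxime nitrogen takes the place it leaves. I commit to that as the step.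

Next, the geometries. The saddle point and the minima on both sides of it were optimised at B3LYP-D3(BJ)/def2-SVP. Every other level here is a single point on those geometries.

What is open? How high is the barrier of this step? How does the number differ when I go from the geometry's own level to each of the others? What does the dispersion term do to it? Before any energy I fix the convention: unless something else is named, an energy here is an electronic energy at B3LYP-D3(BJ)/def2-SVP in the gas phase, and a barrier is counted from the minimum at the reactant end of the path.

I take the shifts before the barriers. I begin with the dispersion term, where the basis set stays as it is: at B3LYP-D3(BJ)/def2-SVP, in electronic energy, the D3(BJ) dispersion term moves the barrier, counted from the minimum at the reactant end of the path, by 0.2 kcal/mol, which counts as about the same. I go on to the next level by name. In the calculation, set against B3LYP-D3(BJ)/def2-SVP, M06-2X/def2-TZVP//B3LYP-D3(BJ)/def2-SVP raises the barrier, counted from the minimum at the reactant end of the path, by 4.0 kcal/mol, both in electronic energy in the gas phase. One level is left. There, set against B3LYP-D3(BJ)/def2-SVP, ωB97M-V/def2-TZVP//B3LYP-D3(BJ)/def2-SVP raises the barrier, counted from the minimum at the reactant end of the path, by 2.4 kcal/mol, both in electronic energy in the gas phase.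

Now the barriers themselves, in that order of levels. For this rearrangement, on the geometries optimised at B3LYP-D3(BJ)/def2-SVP, the saddle point's and those of the minima on both sides, the barrier in electronic energy above the minimum at the reactant end of the path in the gas phase comes to 55.6 kcal/mol at B3LYP-D3(BJ)/def2-SVP, 55.3 kcal/mol at B3LYP/def2-SVP, 59.5 kcal/mol at M06-2X/def2-TZVP and 58.0 kcal/mol at ωB97M-V/def2-TZVP.

Then the other end of the path. How does the three-membered ring product stand against the open reactant? At the geometry's own level the computed answer is a reaction energy of 23.5 kcal/mol in electronic energy between the minima at the two ends of the path at B3LYP-D3(BJ)/def2-SVP in the gas phase. With the dispersion term left out, I find a reaction energy of 22.9 kcal/mol in electronic energy between the minima at the two ends of the path at B3LYP/def2-SVP//B3LYP-D3(BJ)/def2-SVP in the gas phase. The next level yields a reaction energy of 20.1 kcal/mol in electronic energy between the minima at the two ends of the path at M06-2X/def2-TZVP//B3LYP-D3(BJ)/def2-SVP in the gas phase. The remaining level has a reaction energy of 21.7 kcal/mol in electronic energy between the minima at the two ends of the path at ωB97M-V/def2-TZVP//B3LYP-D3(BJ)/def2-SVP in the gas phase.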